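Which bonds change when the bicyclic diene gives an arene and ethene in `N#C[C:10]1=[C:11](C#N)[C@@:9]2(c3ncco3)[CH:1]=[CH:2][C@@H:6]1[CH2:7][CH2:5]2>>N#C[c:10]1[c:11](C#N)[c:9](-c2ncco2)[cH:1][cH:2][cH:6]1.[CH2:7]=[CH2:5]`, and what barrier does this step have?

As drawn, from left to right, this step is a retro-Diels-Alder loss of an alkene from a bicyclooctadiene to an arene.

A cyano group sits on each end of the C11-C10 double bond. Next to C11 stands C9, a quaternary bridgehead carbon that carries an oxazole ring, joined through the ring carbon lying between its nitrogen and its oxygen. Next to C10 stands C6, the other bridgehead, which carries one hydrogen. Three bridges link C9 and C6. One is C11 and C10 with their double bond. One is C1 and C2, two carbons with one hydrogen each, joined by a second double bond, C2-C1. The third is C5 and C7, two methylene carbons joined by a single bond, with C5 bonded to C9 and C7 bonded to C6. Any two of these bridges close a six-membered ring with the bridgeheads, and the ring of C9, C11, C10, C6, C2 and C1 is the one that stays in the product.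

Two bonds break: C9-C5 and C6-C7, the two bonds that tie the methylene bridge to the bridgeheads. Their loss frees C5 and C7 as ethene, in which C7-C5 rises to a double bond. In the remaining ring, C9-C11, C9-C1, C10-C6 and C6-C2, drawn single in the reactant, all gain double-bond character, while C11-C10 and C2-C1, drawn double in the reactant, are now bonds of the arene. The new ring is a benzene ring: C9 bears the oxazole ring, C10 and C11 bear their cyano groups, and C1, C2 and C6 bear one hydrogen each.

On geometries from B3LYP-D3(BJ)/def2-SVP throughout: electronic energies in the gas phase, with barriers from the reactant at its lowest located minimum.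

The barrier of this step: 27.5 kcal/mol at B3LYP-D3(BJ)/def2-SVP; 25.3 kcal/mol at B3LYP-D3(BJ)/def2-TZVP; the move, -2.2 kcal/mol.

Its class, 112 steps computed alike, has a median of -2.5 kcal/mol for that change, with eight of ten from -2.8 kcal/mol to -2.1 kcal/mol: this step lies inside that span.

Add the class's median to a barrier at B3LYP-D3(BJ)/def2-SVP: in eight of ten or more of these steps the sum lay within 0.4 kcal/mol of the barrier at B3LYP-D3(BJ)/def2-TZVP; on a next step of the class allow for as much.

This step's own sum, 25.0 kcal/mol, misses its barrier at B3LYP-D3(BJ)/def2-TZVP by 0.3 kcal/mol: within the allowance; taken as it is, the barrier at B3LYP-D3(BJ)/def2-SVP misses that at B3LYP-D3(BJ)/def2-TZVP by 2.2 kcal/mol; this step is one of the 112 steps counted. This step's barrier is better taken from ωB97M-V/def2-TZVP, which on the same geometries gives 35.1 kcal/mol.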